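In `CO[C:1]1=[C:4](OC)[C@@H:2](Cc2ccccc2)[C:5]1=O>>CO[C:1](/[C:4](OC)=[CH:2]\Cc1ccccc1)=[C:5]=O` the bond that has to break is C5-C2. C5-C1 rises to a double bond, C4-C2 rises to a double bond, and C1-C4 drops to a single bond. No pair of carbons that stands unbonded in the reactant ends up bonded in the product. The step drawn here, read from left to right, is an electrocyclic ring opening of a cyclobutenone to a vinylketene.

The molecule on the left, `CO[C:1]1=[C:4](OC)[C@@H:2](Cc2ccccc2)[C:5]1=O`, is a four-membered carbocycle that holds a ketone group and a carbon-carbon double bond within the ring. All four ring atoms carry labels. C5 is the carbonyl carbon, bonded to C1 and C2 in the ring. C1 and C4 are the alkene carbons, and each bears a methoxy group. C2 is the saturated ring carbon: it bears one hydrogen and a benzyl group, and it is drawn as a stereocentre.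

The molecule on the right, `CO[C:1](=[C:5]=O)/[C:4](=[CH:2]\Cc1ccccc1)OC`, is open-chain apart from the phenyl ring of its benzyl group. C5 is the central carbon of the ketene unit, doubly bonded to its oxygen, and C1 is the terminal carbon of that unit. C4 and C2 are the carbons of an alkene joined to C1. C2 now bears no stereocentre label in the drawing, and the alkene is drawn with C1 and the benzyl group cis across C4-C2.

The energies are electronic, in the gas phase; reaction energies are differences between the reactant and the product, each at its lowest located minimum; one set of geometries, optimised at B3LYP-D3(BJ)/def2-SVP, serves both levels. At M06-2X/def2-TZVP this step's reaction energy is 16.8 kcal/mol; at ωB97M-V/def2-TZVP it is 19.1 kcal/mol: a shift of +2.3 kcal/mol. Among the 919 steps counted for this class, the median shift is +2.5 kcal/mol, with eight of ten between +2.0 kcal/mol and +3.1 kcal/mol; this step is among those counted and lies inside that span. With a further step of this class in hand, add 2.5 kcal/mol to the value at M06-2X/def2-TZVP, and the result estimates its reaction energy at ωB97M-V/def2-TZVP, give or take 0.6 kcal/mol, as far as that span reaches from the median; the margin tells how well the one level can stand in for the other in this class, not how accurate either is. Applied to this step, the rule turns 16.8 kcal/mol into 19.3 kcal/mol (plus 2.5 kcal/mol); the value computed at ωB97M-V/def2-TZVP is 19.1 kcal/mol; 0.2 kcal/mol apart, inside the margin.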